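The forecaster had the drawing and nothing else of the calculation: it could see the atoms, which bonds change and what was asked, and it could see no energy, length or charge. The reaction as drawn is `C/[N+:3]([CH2-:4])=[CH:1]/C.CS[C:6]#[CH:8]>>CS[C:6]1=[CH:8][CH2:4][N:3](C)[C@H:1]1C`. The step drawn here, read from left to right, is a 1,3-dipolar cycloaddition of an azomethine ylide to an alkyne. Partner A is `[CH2-:4]/[N+:3](C)=[CH:1]\C`, which bears C1, N3 and C4, and partner B is `[CH:8]#[C:6]SC`, which bears C6 and C8.

Start with the drawing. In partner A, C1 carries a methyl group and a hydrogen, C4 is a bare methylene end, and N3 between them carries its own methyl group and a formal positive charge. The formal negative charge is drawn on C4. In partner B, C6 carries the methylthio group and C8 carries a hydrogen. C1-C6 and C4-C8 form, and a ring of five atoms closes in the product.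

The forecaster judged partner A a very reactive dipole. It reasoned that partner B would be an electron-rich alkyne rather than an activated one, and that this would slow the step. The barrier should reflect both points. The forecaster reasoned that two pi bonds would be traded for two sigma bonds and that the charge separation at nitrogen would be quenched. The forecaster expected a strongly downhill step and so an early transition state with both forming bonds still long. The two forming bonds should differ in length. The forecaster reasoned that the unsubstituted methylene end C4 should carry the nucleophilic character of the ylide. It reasoned, mistakenly, that the methylthio group would push electron density toward C6 and leave C8 the more electrophilic atom, when in fact this pi donor makes C8 the more nucleophilic end of the alkyne. On the forecaster's reasoning, C4-C8 should then be the shorter bond at the transition state, with C1-C6 between two substituted carbons expected to stay noticeably longer.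

The calculation comes next. Here the level is ωB97X-D/def2-TZVP//B3LYP-D3(BJ)/def2-SVP in the gas phase, energies are told in electronic energy and a barrier is measured from the separated molecules, save where something else is named. The two partners meet at a saddle point with a 4.1 kcal/mol barrier in electronic energy above the complex of the two partners at ωB97X-D/def2-TZVP//B3LYP-D3(BJ)/def2-SVP in the gas phase. That saddle point also carries a -0.9 kcal/mol barrier in electronic energy above the separated molecules at ωB97X-D/def2-TZVP//B3LYP-D3(BJ)/def2-SVP in the gas phase. The blind forecast of 12.0 kcal/mol for the barrier in electronic energy above the separated molecules at ωB97X-D/def2-TZVP//B3LYP-D3(BJ)/def2-SVP in the gas phase came out 12.9 kcal/mol too high. Counted from the separated molecules this barrier is negative: the two first bind to a complex 5.0 kcal/mol below them, and the saddle point still lies below where they started. Across the whole step the calculation arrives at a reaction energy that comes to -86.7 kcal/mol in electronic energy between the separate, relaxed molecules of the two sides at ωB97X-D/def2-TZVP//B3LYP-D3(BJ)/def2-SVP in the gas phase.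

What does it cost to bend the two partners into their saddle-point shapes? The electronic distortion energy of partner A at B3LYP-D3(BJ)/def2-SVP in the gas phase, 4.8 kcal/mol, and that of partner B, 5.0 kcal/mol, are about the same. Against that stands an electronic interaction energy of -15.5 kcal/mol between the two distorted partners at the transition state at B3LYP-D3(BJ)/def2-SVP in the gas phase. Which way does charge run between the partners? The gap from the HOMO of partner A to the LUMO of partner B at B3LYP-D3(BJ)/def2-SVP, 3.9 eV, is smaller than the gap from the HOMO of partner B to the LUMO of partner A at B3LYP-D3(BJ)/def2-SVP, 6.4 eV. The bond orders are of Wiberg's kind, in the IAO basis and the charges are IAO charges, at B3LYP-D3(BJ)/def2-SVP. Partner A has given up 0.19 e of charge at the transition state, and partner B has taken up 0.19 e of charge at the transition state.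

Now the new ring. At the methylene end the optimised structure has a C4-C8 distance of 2.45 Å at the transition state. The forecast of 2.25 Å for C4-C8 came out 0.20 Å too short. At the carbon bearing the methyl group, the calculation places a C1-C6 distance of 2.61 Å. The forecast of 2.55 Å for C1-C6 came out 0.06 Å too short, which counts as a hit. The closed ring has a C4-C8 distance of 1.50 Å at the product end of the path and a C1-C6 distance of 1.52 Å.

How far have the bonds come at the saddle point? The new bonds appear as C4-C8 with a bond order of 0.23 at the transition state and C1-C6 with a bond order of 0.16. Inside the old frameworks the calculation has C1-N3 with a bond order of 1.36, C4-N3 with a bond order of 1.32 and C6-C8 with a bond order of 2.55. C4-C8 has made 19% of its change in bond order, and C1-C6 has made 13% of its change in bond order. On average the two forming bonds stand at 16% of their change in bond order. The blind forecast that the transition state would be early holds: the transition state is early.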